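`C[C:3](=[N:5]\N)/[C:8](N)=[CH:9]/N`

What separates the two barriers of this step, and what margin should I keep on a further step of its kind?

Start from what is drawn, where C3 carries a methyl group, C8 an amino group, C9 an amino group and one hydrogen, and N5 an amino group: `C[C:3](=[N:5]\N)/[C:8](N)=[CH:9]/N>>C[C:3]1=[C:8](N)[CH:9](N)[N:5]1N`. In this step, as in every member of its class, a carbon-nitrogen bond forms, a carbon-carbon single bond becomes a double bond, a carbon-carbon double bond becomes a single bond and a carbon-nitrogen double bond becomes a single bond; the members are steps that start from one molecule, all from a public data set and recomputed here. In the steps of one class the same bonds change and the same ones share an atom; the members have at most 9 non-hydrogen atoms.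

Take the reactant: it is an open chain with no ring, and its reacting atoms lie in a row, N5, C3, C8, C9, with N5 double-bonded to C3 and C8 double-bonded to C9. One molecule reacts with itself: the two ends of that row, N5 and C9, are joined. C9-N5 is the one new bond, and no bond breaks. C8-C9 drops to a single bond and C3-N5 drops to a single bond, and C8-C3 rises to a double bond. At the saddle point the reacting atoms form a ring of four atoms. The product is a four-membered ring holding one double bond; C9 is now a saturated ring carbon, and N5 a ring nitrogen with three single bonds.

The two barriers are taken from the minimum at the reactant end of the path; one level serves throughout, B3LYP-D3(BJ)/def2-SVP in the gas phase, for geometries and harmonic frequencies too; in this class one molecule passes through the saddle point. The zero-point energy is the vibrational energy left at absolute zero; the saddle point's share less the starting point's is added to the electronic barrier. In electronic energy the barrier is 34.8 kcal/mol, with zero-point energy 33.9 kcal/mol: this step's correction comes to -0.9 kcal/mol. The class is counted over 212 steps: their median correction is -1.3 kcal/mol, and four in five of them fall between -2.0 kcal/mol and -0.8 kcal/mol; the step told here lies inside that range. With only the electronic barrier of a further step in hand: take off 1.3 kcal/mol, keep 0.7 kcal/mol as margin; at least four of five counted steps lay inside. Applied here the rule yields 33.5 kcal/mol, the calculation 33.9 kcal/mol; that leaves 0.4 kcal/mol, which is inside the margin.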